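Let us begin with what all four paths share. On the board stand the same two molecules each time: the diene `C[C:3]1=[CH:5][CH:2]=[CH:4]C1` and the aldehyde `FC(F)C[CH:1]=[O:6]`. The diene is a five-membered ring with a methyl group on C3, and its two double bonds run from C3 to C5 and from C2 to C4. The aldehyde has its carbonyl between C1 and O6, with a difluoroethyl group on C1. Every path makes two new bonds, each joining one end of the carbonyl to one end of the diene, C3 or C4. As drawn, C1-O6 drops to a single bond on every path, C4-C2 drops to a single bond, C5-C3 drops to a single bond, and C2-C5 rises to a double bond. At each transition state the reacting atoms form a ring of six atoms.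

The fork is a matter of which end meets which. In the meta pair, C4-C1 forms and C3-O6 forms, as drawn here for the endo meta path: `C[C:3]1=[CH:5][CH:2]=[CH:4]C1.FC(F)C[CH:1]=[O:6]>>C[C@:3]12C[C@H:4]([CH:2]=[CH:5]1)[C@H:1](CC(F)F)[O:6]2`. Its partner, the exo meta path, ends at `C[C@@:3]12[CH:5]=[CH:2][C@@H:4](C1)[C@@H:1](CC(F)F)[O:6]2`. In the ortho pair the connections swap: C3-C1 forms and C4-O6 forms, giving `C[C@@:3]12[CH:5]=[CH:2][C@@H:4](C1)[O:6][C@@H:1]2CC(F)F` on the endo ortho path and `C[C@@:3]12[CH:5]=[CH:2][C@@H:4](C1)[O:6][C@H:1]2CC(F)F` on the exo ortho path. Within each pair the bonds are alike, the two paths go by the names endo and exo, and their products differ in the configuration at C1.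

So what is open? Which of the four has the lowest barrier? How far apart do endo and exo lie within the meta pair? How far has each new bond come at each transition state? And what reaction energy goes with each path?

We follow the paths one at a time. One convention for the board: bond orders are Wiberg bond orders in the IAO basis, at B3LYP-D3(BJ)/def2-SVP. The optimised endo meta structure has 1.95 Å for C4-C1 and 2.14 Å for C3-O6 at the transition state of the endo meta path. C4-C1 stands at 54% of its change in bond order, and C3-O6 stands at 31% of its change in bond order. In the calculation, the exo meta saddle point shows 1.95 Å for C4-C1 and 2.17 Å for C3-O6 at the transition state of the exo meta path. C4-C1 stands at 54% of its change in bond order, and C3-O6 stands at 30% of its change in bond order. Over on the ortho side, the endo ortho path shows 1.95 Å for C3-C1 and 2.07 Å for C4-O6 at the transition state of the endo ortho path. C3-C1 stands at 54% of its change in bond order, and C4-O6 stands at 37% of its change in bond order. The exo ortho path has 2.02 Å for C3-C1 and 2.05 Å for C4-O6 at the transition state of the exo ortho path. C3-C1 stands at 51% of its change in bond order, and C4-O6 stands at 38% of its change in bond order.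

Now we come to the heights on the board. The setting, unless another is named: electronic energy, ωB97M-V/def2-TZVP//B3LYP-D3(BJ)/def2-SVP, the gas phase, with a barrier measured from the separated molecules. Setting the four side by side, we have them in rising order of the barrier in electronic energy above the separated molecules at ωB97M-V/def2-TZVP//B3LYP-D3(BJ)/def2-SVP in the gas phase: the endo meta path, 14.5 kcal/mol; the exo meta path, 16.0 kcal/mol; the endo ortho path, 18.9 kcal/mol; the exo ortho path, 20.1 kcal/mol. Within the meta pair, the endo meta path is favoured over the exo meta path, of the paths computed: the barrier in electronic energy above the separated molecules at ωB97M-V/def2-TZVP//B3LYP-D3(BJ)/def2-SVP in the gas phase of the endo meta path lies 1.5 kcal/mol below that of the exo meta path. Across the fork, the barrier in electronic energy above the separated molecules at ωB97M-V/def2-TZVP//B3LYP-D3(BJ)/def2-SVP in the gas phase of the endo meta path lies 4.4 kcal/mol below that of the endo ortho path. For the other ortho member, the barrier in electronic energy above the separated molecules at ωB97M-V/def2-TZVP//B3LYP-D3(BJ)/def2-SVP in the gas phase of the endo meta path lies 5.6 kcal/mol below that of the exo ortho path.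

The functional behind the geometries gives a barrier for each path as well. The endo meta path has an 11.5 kcal/mol barrier in electronic energy above the separated molecules at B3LYP-D3(BJ)/def2-SVP in the gas phase on the endo meta path. The exo meta path has a 12.9 kcal/mol barrier in electronic energy above the separated molecules at B3LYP-D3(BJ)/def2-SVP in the gas phase on the exo meta path. The endo ortho path has a 14.5 kcal/mol barrier in electronic energy above the separated molecules at B3LYP-D3(BJ)/def2-SVP in the gas phase on the endo ortho path. The exo ortho path has a 16.8 kcal/mol barrier in electronic energy above the separated molecules at B3LYP-D3(BJ)/def2-SVP in the gas phase on the exo ortho path.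

Which new bond has come further within a transition state? C4-C1 is further along than C3-O6 at the transition state of the endo meta path. Likewise, at the transition state of the exo meta path, C4-C1 is further along than C3-O6. Turning to the ortho side, at the transition state of the endo ortho path, C3-C1 is further along than C4-O6. And where along the path do these saddle points stand? The transition state is central in all four paths.

That leaves the products. Looking at the two sides of each reaction, we have the four paths in rising order of the reaction energy in electronic energy between the separate, relaxed molecules of the two sides at ωB97M-V/def2-TZVP//B3LYP-D3(BJ)/def2-SVP in the gas phase: the endo meta path, -16.8 kcal/mol, and the exo meta path, -16.4 kcal/mol, about the same; the endo ortho path, -14.6 kcal/mol, and the exo ortho path, -13.9 kcal/mol, about the same.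

Does the reaction energy go along with the barrier here?

Among the four paths, in every pair that differs in both, the lower barrier in electronic energy above the separated molecules at ωB97M-V/def2-TZVP//B3LYP-D3(BJ)/def2-SVP in the gas phase goes with the lower reaction energy between the separate, relaxed molecules of the two sides; in two further pairs the barrier differs though the reaction energy does not.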